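The bonds to be made and broken stand in `[BH3-:4][NH3+:5].c1coc([CH:1]=[O:8])n1>>[BH2:4][NH2:5].c1coc([CH2:1][OH:8])n1`. H5-O8 forms, H4-C1 forms, H5-N5 breaks, and B4-H4 breaks. As drawn, from left to right, this step is a transfer of two hydrogens from an amine borane to a carbonyl group. On the left stands the amine borane `[BH3-:4][NH3+:5]`, with a formal negative charge on boron B4 and a formal positive charge on nitrogen N5; each of these two atoms carries three hydrogens. Beside it stands the aldehyde `[O:8]=[CH:1]c1ncco1`. Its ring is an oxazole, five-membered, with one oxygen and one nitrogen. The formyl group stands on the ring carbon between those two atoms, with C1 as its carbon and O8 as its oxygen. H4 passes from B4 to C1, and H5 passes from N5 to O8. C1-O8 drops to a single bond. On the right stand `[BH2:4][NH2:5]`, in which B4 and N5 each carry two hydrogens and no formal charge, and the alcohol `[OH:8][CH2:1]c1ncco1`, in which C1 carries two hydrogens, the former H4 among them, and O8 carries the former H5. One set of geometries, optimised at B3LYP-D3(BJ)/def2-SVP, serves both levels; reaction energies are differences between the separate, relaxed molecules of the two sides; the energies are electronic, in the gas phase. The reaction energy of this step is -29.0 kcal/mol at M06-2X/def2-TZVP, -26.7 kcal/mol at ωB97M-V/def2-TZVP, a shift of +2.3 kcal/mol. Among the 296 steps counted for this class, the median shift is +2.3 kcal/mol, with eight of ten between +2.0 kcal/mol and +2.7 kcal/mol; among those counted, this step lies inside that span. For a further step in this class, add 2.3 kcal/mol to the value at M06-2X/def2-TZVP, and the result estimates that step's reaction energy at ωB97M-V/def2-TZVP, allowing 0.4 kcal/mol (how far that span reaches from its median); it is the shift's spread that the margin measures: how near either level comes to the true value is another matter. On this step -29.0 kcal/mol plus 2.3 kcal/mol gives -26.7 kcal/mol, which is the value computed at ωB97M-V/def2-TZVP to the tenth.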